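`CC(C)C[C:7]1=[C:6](Cl)[C:3](=[O:10])[C:4](=[O:5])[O:9]1`

What does replacing the isobutyl group on C7 by a 4-acetylphenyl group do to the loss of carbon monoxide from this ring?

Two bonds have to break, O9-C4 and C4-C3, and no new pair of atoms is joined. With those two breaks, C4 leaves the ring, carrying O5 as carbon monoxide. O9-C7 rises to a double bond, C3-C6 rises to a double bond, C4-O5 rises to a triple bond, and C6-C7 drops to a single bond. Each starting molecule is a five-membered ring with one ring oxygen and two neighbouring carbonyl groups. For the isobutyl member the whole change is `CC(C)C[C:7]1=[C:6](Cl)[C:3](=[O:10])[C:4](=[O:5])[O:9]1>>CC(C)C[C:7]([C:6](Cl)=[C:3]=[O:10])=[O:9].[C-:4]#[O+:5]`.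

The two members, `CC(C)C[C:7]1=[C:6](Cl)[C:3](=[O:10])[C:4](=[O:5])[O:9]1` and `CC(=O)c1ccc([C:7]2=[C:6](Cl)[C:3](=[O:10])[C:4](=[O:5])[O:9]2)cc1`, differ in one group. That group stands directly on C7, a reacting atom. C7 keeps its neighbours, and two of its bonds, O9-C7 and C6-C7, change their order. O9 is bonded to C7 and is one end of a breaking bond, and C3 lies two bonds from C7 through C6.

Three questions are open. How high is the barrier in each member? How far has each breaking bond come at the transition state, and what charge sits on the atoms at their ends? Where does the step end?

The barrier comes up for answer here. Energies are given in electronic energy at ωB97M-V/def2-TZVP//B3LYP-D3(BJ)/def2-SVP in the gas phase, unless something else is named, and a barrier is counted from the reactant at its lowest located minimum. Going from one member to the other, from the 4-acetylphenyl member to the isobutyl member the barrier in electronic energy above the reactant at its lowest located minimum at ωB97M-V/def2-TZVP//B3LYP-D3(BJ)/def2-SVP in the gas phase goes down by 1.2 kcal/mol, from 32.6 kcal/mol to 31.4 kcal/mol.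

Now the transition state of each member. By bond order is meant the Wiberg bond order in the IAO basis, by charge the IAO charge, at B3LYP-D3(BJ)/def2-SVP. The group stands on C7, and O9 is bonded to C7. The bond to ask about next is O9-C4, and then comes C4-C3. For these two bonds and for the atoms O9, C4 and C3, the calculation places the members side by side: the two members are about the same in the share of its change in bond order that O9-C4 has made, the share of its change in bond order that C4-C3 has made, the charge on O9, the charge on C4 and the charge on C3, all at the transition state. Within the 4-acetylphenyl member, O9-C4 is further along than C4-C3 at the transition state of the 4-acetylphenyl member. As for the position of the saddle point along the path, the transition state is late in both members.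

The step ends in two separate molecules, carbon monoxide and an open chain in which C3 still bears O10 and C6 still bears the chlorine. For this end point, the reaction energy in electronic energy between the separate, relaxed molecules of the two sides at ωB97M-V/def2-TZVP//B3LYP-D3(BJ)/def2-SVP in the gas phase for the 4-acetylphenyl member, 20.1 kcal/mol, and that for the isobutyl member, 19.3 kcal/mol, are about the same.

Finally, the barrier again, from the geometry's own level: the barrier in electronic energy above the reactant at its lowest located minimum at B3LYP-D3(BJ)/def2-SVP in the gas phase for the isobutyl member, 31.3 kcal/mol, is lower than that for the 4-acetylphenyl member, 35.0 kcal/mol.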